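The forecaster thought of a ring straight away. I write the step out: `C[C:6](=[O:5])[O:2][C@@H:9](C=O)[CH2:4]c1ccco1>>C[C:6]([OH:5])=[O:2].O=C/[CH:9]=[CH:4]\c1ccco1`. The step drawn here, read from left to right, is an ester pyrolysis (syn elimination of an acid from a carboxylic or carbonic ester). I read the drawing atom by atom before going on. O5 is the carbonyl oxygen on C6. O2 joins C6 to C9. C9 carries the aldehyde. C4 is bonded to C9, to the furan ring and to H4. On the right stand `C[C:6](=[O:2])[OH:5]` and `O=C/[CH:9]=[CH:4]\c1ccco1`. The furan ring and the aldehyde are drawn alike on both sides. Now the bonds. H4-O5 forms. H4-C4 and C9-O2 break. C4-C9 rises to a double bond. O2-C6 rises to a double bond, and C6-O5 drops to a single bond. Walking from O5 through C6, O2, C9 and C4 to H4, I count six atoms in the ring. I commit to that reading and move on.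

The forecaster reasoned that the transfer of H4 and the opening of C9-O2 would stay in balance. It thought the forming double bond would be conjugated with the furan ring at C4 and the aldehyde at C9. It argued that this conjugation should make the climb easier than for a simple ester. It guessed a barrier somewhat under the usual range for an ester without these groups. The forecaster assumed that H4 would stand roughly midway between C4 and O5. It expected H4-C4 to be clearly stretched and H4-O5 to be partly made. Balanced bond changes should make the transition state central.

Now I turn to the calculation. The saddle point it finds has a single imaginary frequency of 1621i cm-1. What moves in that mode? I start with the two bonds of the hydrogen: H4-O5 makes up 48% of the stretching of the three forming and breaking bonds in the imaginary mode, and H4-C4 makes up 51% of the stretching of the three forming and breaking bonds in the imaginary mode. The third bond has its own share: C9-O2 makes up 1% of the stretching of the three forming and breaking bonds in the imaginary mode.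

Next come the lengths, one bond at a time. H4 begins on C4 with an H4-C4 distance of 1.10 Å at the reactant end of the path. In the optimised saddle point I read an H4-C4 distance of 1.38 Å at the transition state. The forecast of 1.35 Å for H4-C4 proved 0.03 Å too short, which counts as a hit. The acid at the close of the path has an H4-O5 distance of 0.97 Å at the product end of the path. Back at the saddle point I find an H4-O5 distance of 1.24 Å at the transition state. The forecast of 1.25 Å for H4-O5 proved 0.01 Å too long, which counts as a hit. The third bond goes from a C9-O2 distance of 1.42 Å at the reactant end of the path to a C9-O2 distance of 1.82 Å at the transition state.

I have the geometry. Now I ask how high the saddle point stands. Unless something else is named, an energy here is an electronic energy at ωB97M-V/def2-TZVP on geometries from B3LYP-D3(BJ)/def2-SVP in the gas phase and a barrier is counted from the minimum at the reactant end of the path. For the two ends of the path I note a reaction energy of 3.9 kcal/mol between the minima at the two ends of the path, in electronic energy at ωB97M-V/def2-TZVP//B3LYP-D3(BJ)/def2-SVP in the gas phase. Then the climb itself. With the saddle point and the minima on both sides kept as optimised at B3LYP-D3(BJ)/def2-SVP, the barrier in electronic energy above the minimum at the reactant end of the path in the gas phase comes to 44.3 kcal/mol at B3LYP-D3(BJ)/def2-SVP, 53.8 kcal/mol at M06-2X/6-31G(d), 45.2 kcal/mol at PBE0-D3(BJ)/def2-SVP, 49.2 kcal/mol at ωB97X-D/6-311+G(d,p) and 49.6 kcal/mol at ωB97M-V/def2-TZVP. The blind forecast of 40.0 kcal/mol for the barrier in electronic energy above the minimum at the reactant end of the path at ωB97M-V/def2-TZVP//B3LYP-D3(BJ)/def2-SVP in the gas phase proved 9.6 kcal/mol too low.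

One question remains: how far have the bonds come? Charges are IAO charges and bond orders are Wiberg bond orders in the IAO basis, at B3LYP-D3(BJ)/def2-SVP. The three drawn changes stand at an H4-O5 bond order of 0.42 at the transition state, an H4-C4 bond order of 0.40 and a C9-O2 bond order of 0.49. Of these, the bond order of H4-C4 at the transition state, 0.40, is smaller than that of C9-O2, 0.49. The other bonds of the ring carry a C4-C9 bond order of 1.24 at the transition state, an O2-C6 bond order of 1.39 and a C6-O5 bond order of 1.44. I check the moving hydrogen as well: the calculation has 0.17 e on H4 at the reactant end of the path and then 0.29 e on H4 at the transition state. Its old partner has -0.27 e on C4 at the reactant end of the path and then -0.35 e on C4 at the transition state. Now the progress, bond by bond. For the hydrogen, H4-O5 has made 51% of its change in bond order, and H4-C4 has made 57% of its change in bond order. For the third bond, C9-O2 has made 48% of its change in bond order. The three forming and breaking bonds have made 52% of their change in bond order on average. The same structure has a synchronicity of 0.95 at the transition state. The path runs in one stage. The blind forecast that the transition state would be central holds: the transition state is central.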